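What exactly changes when this open chain closes into a ring, and what does the step come to?

Take the step as drawn, `CO/[C:6](=[N:3]\C)[N-:5][N+:2]#[C:8]c1cccc(F)c1>>CO[c:6]1[n:3](C)[c:8](-c2cccc(F)c2)[n:2][n:5]1`, and begin at its reacting atoms: C8 carries a meta-fluorophenyl group, and N3, the other end of the new bond, carries a methyl group. The methoxy group sits on C6, the carbon next to N3. The step drawn here, read from left to right, is a ring closure of an N-imidoyl nitrile imine to a 4H-1,2,4-triazole.

On the left stands `C/[N:3]=[C:6](/[N-:5][N+:2]#[C:8]c1cccc(F)c1)OC`, one open chain apart from its fluorinated benzene ring. Five atoms make up that chain, in the order N3, C6, N5, N2, C8. N5, N2 and C8 form the nitrile imine unit, and the imidoyl part, C6 double-bonded to N3, hangs on N5. As drawn, N5 bears a formal negative charge and N2 a formal positive one. On the right stands `COc1nnc(-c2cccc(F)c2)n1C`, a molecule free of formal charges, with a five-membered ring of three nitrogens and two carbons. The two sides are isomers, one molecule on each.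

One bond is new: C8-N3, which joins the two ends of the chain and closes the ring. No bond is gone outright. Reading the product in its Kekulé form, C6-N3 drops to a single bond, and N5-C6 rises to a double bond. C8-N2, a triple bond on the left, is a double bond on the right.

In this class one molecule becomes another; the two reaction energies told here are taken between the reactant and the product, each at its lowest located minimum, as the product side's energy less the reactant side's; the geometries, the harmonic frequencies and the energies all come from one level, B3LYP-D3(BJ)/def2-SVP in the gas phase. The electronic reaction energy of this step, -51.3 kcal/mol, becomes -48.8 kcal/mol with zero-point energy: the correction amounts to +2.5 kcal/mol. Every vibration keeps some energy even at absolute zero, its zero-point energy, and the correction is the change of that energy; as many molecules leave as entered, and what changes is how stiff the vibrations are. Over 17,607 computed steps of every class in which one molecule becomes another (up to 26 non-hydrogen atoms), the median correction is 0.0 kcal/mol, four in five from -0.9 kcal/mol to +1.9 kcal/mol; without a class to go by, the rule by the count of molecules gives the estimate: the electronic reaction energy itself, with a margin of 1.9 kcal/mol. In this one class 65 steps are counted: median correction +2.4 kcal/mol, four fifths of them between +2.1 kcal/mol and +2.7 kcal/mol; this step's own correction lies inside that range. The reaction energy with zero-point energy of a further step of this class is estimated as its electronic reaction energy plus 2.4 kcal/mol, the margin being 0.3 kcal/mol, and at least four in five of the counted corrections lie that near the median; it is the correction's spread that the margin measures: how accurate the reaction energy is at this level is another matter. On this step the rule by the count of molecules adds nothing: -51.3 kcal/mol against -48.8 kcal/mol computed, 2.5 kcal/mol apart, outside the count's margin of 1.9 kcal/mol. The class's rule, worked likewise: -51.3 kcal/mol plus 2.4 kcal/mol gives -48.9 kcal/mol, and that lies 0.1 kcal/mol from the computed -48.8 kcal/mol, inside the class's margin of 0.3 kcal/mol; on this step the class's rule is the closer of the two. This step's electronic reaction energy is better taken from ωB97M-V/def2-TZVP, which on the same geometries gives -59.0 kcal/mol.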